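Which bonds have to be made and broken in `C[CH:6]=[C:8]=O.C[Si](C)(C)CC[CH:1]=[O:5]>>C[Si](C)(C)CC[C@@H:1]1[C@@H:6](C)[C:8](=O)[O:5]1`, and how high is the barrier of this step?

Start with the new bonds: C6-C1 forms and C8-O5 forms. In the same step C6-C8 drops to a single bond and C1-O5 drops to a single bond. No bond is cut outright, so every atom stays attached to the neighbours it came with.

Now look at each partner in turn. The ketene is the small one: it has a methyl group and a hydrogen on C6, a double bond from C6 to C8, and a second double bond from C8 to its oxygen. That oxygen takes no part in the bond changes, and it stays on C8 as a carbonyl group in the product. The aldehyde carries a hydrogen on C1, a double bond from C1 to O5, and a two-carbon chain that ends in a trimethylsilyl group. The chain stands outside all the changes: the silicon and its methyl groups keep every bond they have.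

Counting neighbours lets you follow each atom. C1 starts with three neighbours and ends with four, the new one being C6. C6 also goes from three to four, the new one being C1. C8 goes from two to three and O5 from one to two, each picking up the other.

Now walk around the new connections: C1 to C6, C6 to C8, C8 to O5, and O5 back to C1. The path closes on itself. The product as drawn holds a four-membered ring, a lactone, with the methyl group and the silicon-bearing chain on neighbouring ring carbons. C1 and C6 are each drawn with a defined configuration in the product. All of these changes belong to the same step, and its height is the question left.

Energies are electronic, at B3LYP-D3(BJ)/def2-SVP; the barrier is counted from the complex of the two partners; each number in a solvent rests on single points at the gas-phase geometries and is set against the gas phase; 0.5 kcal/mol or less counts as about the same. The calculation finds a barrier of 23.2 kcal/mol in the gas phase. In the conductor-like model acetonitrile lowers the barrier by 2.0 kcal/mol and toluene lowers it by 1.0 kcal/mol. In SMD acetonitrile lowers the barrier by 2.2 kcal/mol and toluene lowers it by 1.1 kcal/mol. The conductor-like model and SMD lie within 0.5 kcal/mol of each other in the barrier, for each solvent. Charges are IAO charges. The labelled atoms are C1, the aldehyde carbon, O5, the aldehyde oxygen, C6, the ketene carbon bearing the methyl group, and C8, the carbonyl carbon of the ketene; at them C6-C1 forms, C8-O5 forms, C6-C8 drops to a single bond and C1-O5 drops to a single bond. Signs aside, the labelled atoms bear about as much charge at the transition state as at the reactant end of the path. In every 100 steps computed alike whose labelled atoms bear about as much charge, signs aside, at the transition state, acetonitrile in the conductor-like model lowers the barrier in 46, raises it in 18 and leaves it about the same in 36: this step belongs to the 46 with the lower barrier; in SMD acetonitrile lowers this step's barrier.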